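Start at the reactant end of the path, with the closed ring: `N#C[C:2]1(C#N)[CH2:6][N:9]1c1ccccc1F`. Three atoms make up that ring: C2, C6 and N9. C2 is a fully substituted carbon that bears two cyano groups and has no hydrogen. C6 is a plain methylene carbon with its two hydrogens. N9 carries a benzene ring, and that ring has a fluorine on the carbon next to the point of attachment. Each ring atom is bonded to the other two, and nothing in this drawing carries a formal charge.

Now put the right-hand side next to it: `N#C[C-:2](C#N)[N+:9](c1ccccc1F)=[CH2:6]`. The step drawn here, read from left to right, is a ring opening of an aziridine to an azomethine ylide.

Read the two drawings side by side, the way you would check a scheme in a paper. No reagent appears on either side, and the same atoms go in and come out. The ring is gone, and C2-C6 breaks. The side of the ring that goes is the carbon-carbon side. The side from N9 to C2 is drawn as a single bond on the left and on the right. N9-C6 rises to a double bond. N9 now carries a formal positive charge, and C2 carries a formal negative charge. The two charges cancel, so the molecule stays neutral overall. Where there was a ring, there is now an open row of three atoms: the methylene carbon, the nitrogen, and the carbon with both cyano groups. C6 keeps both hydrogens, C2 keeps both cyano groups, and the fluorinated benzene ring stays on N9.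

Anyone planning to use this step has a short list of plain questions. How far has C2-C6 stretched at points along the way, and how much of its bond order is left there? Where along the path does the transition state lie? How high is it? Does the change run in one stage, or in several? And how do the two ends of the path stand against each other in energy?

Two conventions apply to the numbers that come. Here, energies are given in electronic energy at B3LYP-D3(BJ)/def2-SVP in the gas phase, unless something else is named, and a barrier is counted from the minimum at the reactant end of the path. Also, by bond order is meant the Wiberg bond order in the IAO basis.

Look at the two ring carbons, the one with the cyano groups and the methylene carbon: at 23% of the stretch of the path in which the bonds change the electronic energy at B3LYP-D3(BJ)/def2-SVP in the gas phase is 14.6 kcal/mol above the minimum at the reactant end of the path, with C2-C6 at 1.72 Å (bond order 0.80).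

Stay with the same pair of atoms. At which point of the stretch has their bond gone through the middle of its change? C2-C6 reaches half of its change at 60% of the stretch of the path in which the bonds change.

Next comes the top of the climb, the point that any synthetic plan depends on. The transition state lies at 67% of that stretch, and judged by how far the bond changes have come, the transition state is central. The calculation gives this saddle point a 25.4 kcal/mol barrier in electronic energy above the minimum at the reactant end of the path at B3LYP-D3(BJ)/def2-SVP in the gas phase. Beside it stands a 33.7 kcal/mol barrier in electronic energy above the minimum at the reactant end of the path at ωB97M-V/def2-TZVP//B3LYP-D3(BJ)/def2-SVP in the gas phase.

How many stages does the path take? Along the path the bonds change in one stage.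

Past the top, look again at the two ring carbons: at 98% of the stretch of the path in which the bonds change the electronic energy at B3LYP-D3(BJ)/def2-SVP in the gas phase is 21.8 kcal/mol above the minimum at the reactant end of the path, with C2-C6 at 2.17 Å (bond order 0.28).

The point at 98% of that stretch is not the path's end: its energy stands 22.2 kcal/mol above the minimum at the product end of the path. The step has a -0.4 kcal/mol reaction energy in electronic energy between the minima at the two ends of the path at B3LYP-D3(BJ)/def2-SVP in the gas phase. With the geometries unchanged, a better level, ωB97M-V/def2-TZVP, gives this step a reaction energy of +7.9 kcal/mol. In electronic energy the step is therefore uphill, not downhill.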